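Seeing `COC[SiH2:4][CH2:6][C:3]#[N:7]>>COC[SiH2:4][N:7]=[C:3]=[CH2:6]`, the forecaster pictured silicon bridging the cyanomethyl unit on its way from C6 to N7. The step drawn here, read from left to right, is a 1,3 shift of silicon from carbon to nitrogen in alpha-silyl nitriles.

The drawn structures fix what has to change. In the reactant, Si4 carries two hydrogens and a methoxymethyl group and is bonded to the methylene carbon C6. C6 is bonded to the nitrile carbon C3, and C3 is joined to N7 by a triple bond. In the product, Si4 stands on N7, and the chain N7, C3, C6 has two double bonds in a row. The methoxymethyl group appears unchanged on both sides, and Si4 and C6 each keep their two hydrogens. So Si4-N7 forms and Si4-C6 breaks, while C3-N7 drops to a double bond and C6-C3 rises to a double bond.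

The forecaster reasoned that silicon could expand its coordination, and that it would hold partial bonds to both C6 and N7 at the transition state. The forecaster argued that the nitrogen lone pair would receive the silicon, and that the pi system would carry the electron shift toward C6. Two costs should decide the height of the barrier: the geometric constraint of the array of Si4, C6, C3 and N7, and the partial rehybridisation of C6 from tetrahedral toward planar. The forecaster inferred a figure for the barrier from these two costs. The forecaster reasoned that the new silicon-nitrogen bond would compensate for the loss of the silicon-carbon bond, and that the step would be close to thermoneutral and slightly uphill. With such a profile and a bridging silicon, the progress of the two bonds should be roughly symmetric, which would make the transition state central. The forecaster expected Si4-C6 to be stretched beyond its normal length, and expected Si4-N7 to remain longer than in the product by a like amount.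

Energies come next. The setting, unless another is named: free energy (harmonic, 1 M), ωB97M-V/def2-TZVP//B3LYP-D3(BJ)/def2-SVP, the gas phase, with a barrier measured from the reactant at its lowest located minimum. Between the two ends of the step, the calculation gives a reaction energy that comes to 9.9 kcal/mol in free energy (harmonic, 1 M) between the reactant and the product, each at its lowest located minimum at ωB97M-V/def2-TZVP//B3LYP-D3(BJ)/def2-SVP in the gas phase. At this level, the product lies further above the reactant than the forecaster expected. The saddle point between them carries a single imaginary frequency of 410i cm-1. The climb to it comes out as a 52.5 kcal/mol barrier in free energy (harmonic, 1 M) above the reactant at its lowest located minimum at ωB97M-V/def2-TZVP//B3LYP-D3(BJ)/def2-SVP in the gas phase. On the height of the climb, the blind forecast of 36.0 kcal/mol for the barrier in free energy (harmonic, 1 M) above the reactant at its lowest located minimum at ωB97M-V/def2-TZVP//B3LYP-D3(BJ)/def2-SVP in the gas phase was 16.5 kcal/mol too low.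

Geometry follows, beginning with the breaking bond. The path begins with Si4-C6 measuring 1.92 Å at the reactant end of the path, and the optimised saddle point has Si4-C6 measuring 2.39 Å at the transition state. For this bond, the forecast of 2.25 Å for Si4-C6 was 0.14 Å too short, which counts as a hit. The forming bond comes next: the path closes on Si4-N7 measuring 1.76 Å at the product end of the path, and the saddle point has Si4-N7 measuring 2.26 Å at the transition state. The forecast of 2.05 Å for Si4-N7 was 0.21 Å too short.

The electronic side of the saddle point remains. The charges are IAO charges and the bond orders are of Wiberg's kind, in the IAO basis, at B3LYP-D3(BJ)/def2-SVP. The two bonds to silicon show a bond order of 0.21 for Si4-N7 at the transition state and a bond order of 0.27 for Si4-C6. The carbon-nitrogen chain shows a bond order of 1.31 for C6-C3 and a bond order of 2.34 for C3-N7. On silicon, the reactant end has Si4 with a charge of 0.79 e at the reactant end of the path, and the saddle point has Si4 with a charge of 0.96 e at the transition state. The nitrogen pair of values is N7 with a charge of -0.25 e at the reactant end of the path and N7 with a charge of -0.38 e at the transition state. The methylene carbon comes with C6 with a charge of -0.55 e at the reactant end of the path and C6 with a charge of -0.54 e at the transition state.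

The motion across the saddle point is the next question, and of the stretching of the two forming and breaking bonds in the imaginary mode, Si4-N7 makes up 61%. Read along the whole path, along the path the bonds change in one stage. Set against the two ends of the path, Si4-N7 has made 23% of its change in bond order at the transition state, and Si4-C6 has made 71% of its change in bond order. Si4-C6 is further along than Si4-N7 at the transition state. By this measure, the progress of the two bonds is less even than the forecaster expected. The two forming and breaking bonds have made 47% of their change in bond order on average at the transition state. The blind forecast that the transition state would be central holds: this is a central transition state.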